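`FC(F)(F)/[CH:6]=[CH:1]/[CH:4]=[CH2:7].O=C1NC(=O)[CH:2]=[CH:3]1`

Which quantity moves along with the barrier when the only change in a diene is the group on C6?

Let us put one member on the board and read it: `FC(F)(F)/[CH:6]=[CH:1]/[CH:4]=[CH2:7].O=C1NC(=O)[CH:2]=[CH:3]1>>O=C1NC(=O)[C@H:2]2[C@H:6](C(F)(F)F)[CH:1]=[CH:4][CH2:7][C@@H:3]12`. The diene is `[CH2:7]=[CH:4]/[CH:1]=[CH:6]/C(F)(F)F` and its partner is `O=C1[CH:3]=[CH:2]C(=O)N1`, a five-membered ring with a nitrogen between two carbonyl carbons. We walk along the chain of the diene by its labels. C7 is the bare methylene end, C4 and C1 are the two inner carbons, and C6 is the other end, the carbon that carries the trifluoromethyl group. The partner brings C3 and C2, joined by a double bond, each of them also bonded to a carbonyl carbon.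

Two bonds form: C7-C3 closes on one side and C6-C2 on the other. The reacting atoms make a ring of six atoms, C7, C4, C1, C6, C2 and C3. Reading across the arrow, C7-C4 drops to a single bond, C1-C6 drops to a single bond, C3-C2 drops to a single bond, and C4-C1 rises to a double bond. The drawn product holds two rings that share the atoms C3 and C2.

All eight members keep this skeleton and this partner. What differs is one group, and it stands directly on C6, a carbon that takes part in a new bond. C7 carries only hydrogens in every member. We can sort the eight by the atom attached to C6. Carbon comes with the trifluoromethyl, ethyl and methyl members, for instance `[CH2:7]=[CH:4]/[CH:1]=[CH:6]/C`. Oxygen comes with the methoxy member, `[CH2:7]=[CH:4]/[CH:1]=[CH:6]/OC`, and sulfur with the methylthio member, `[CH2:7]=[CH:4]/[CH:1]=[CH:6]/SC`. A halogen sits on C6 itself in the fluoro, chloro and bromo members, for instance `C=C/C=C/F`. Within the carbon group the differences are also plain to read: the trifluoromethyl carbon bears three fluorines, the methyl carbon three hydrogens, and the ethyl group has a second carbon in its chain.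

That gives us our questions. How high is the barrier for each group? How far have the two new bonds come? What does the reaction energy do from member to member? What charge stands on C6, and on C2 across from it?

Barriers come up now. What follows is electronic energy at ωB97M-V/def2-TZVP on geometries from B3LYP-D3(BJ)/def2-SVP in the gas phase, with each barrier counted from the separated molecules, wherever nothing else is named. The members are compared by their exo transition states, and the endo ones are left out. We take the members two by two. The barrier in electronic energy above the separated molecules at ωB97M-V/def2-TZVP//B3LYP-D3(BJ)/def2-SVP in the gas phase for the trifluoromethyl member, 18.4 kcal/mol, is higher than that for the methoxy member, 14.3 kcal/mol. Next on the board, the barrier in electronic energy above the separated molecules at ωB97M-V/def2-TZVP//B3LYP-D3(BJ)/def2-SVP in the gas phase for the ethyl member, 13.1 kcal/mol, and that for the methylthio member, 13.7 kcal/mol, are about the same. In the third pair, the barrier in electronic energy above the separated molecules at ωB97M-V/def2-TZVP//B3LYP-D3(BJ)/def2-SVP in the gas phase for the fluoro member, 15.9 kcal/mol, is higher than that for the methyl member, 13.5 kcal/mol. For the pair that remains, the barrier in electronic energy above the separated molecules at ωB97M-V/def2-TZVP//B3LYP-D3(BJ)/def2-SVP in the gas phase for the chloro member, 16.3 kcal/mol, and that for the bromo member, 16.4 kcal/mol, are about the same. Writing the spread beside them, we have a range of 5.3 kcal/mol between the lowest and the highest value of the barrier in electronic energy above the separated molecules at ωB97M-V/def2-TZVP//B3LYP-D3(BJ)/def2-SVP in the gas phase in the series.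

Now the geometry of the saddle point. A note for the corner of the board: bond orders are Wiberg bond orders in the IAO basis and charges are IAO charges, at B3LYP-D3(BJ)/def2-SVP. Where on the path does the saddle point stand? The transition state is early in all eight members. Which of the two new bonds has come further, and does the answer change from member to member? We begin with C6-C2, the bond at the atom that bears the group. In rising order of the length of C6-C2 at the transition state: the fluoro member, 2.33 Å, and the bromo member, 2.35 Å, and the chloro member, 2.35 Å, and the ethyl member, 2.35 Å, and the trifluoromethyl member, 2.35 Å, and the methyl member, 2.36 Å, about the same; the methoxy member, 2.51 Å, and the methylthio member, 2.52 Å, about the same. Two members get a line of their own. C7-C3 at the transition state of the methoxy member, 2.10 Å, is shorter than C6-C2, 2.51 Å, and C7-C3 is further along than C6-C2 at the transition state of the methoxy member. C7-C3 at the transition state of the methylthio member, 2.06 Å, is shorter than C6-C2, 2.52 Å, and C7-C3 is further along than C6-C2 at the transition state of the methylthio member. For comparison on the board, C6-C2 at the transition state of the methyl member, 2.36 Å, is longer than C7-C3, 2.20 Å, and C7-C3 at the transition state of the fluoro member, 2.23 Å, is shorter than C6-C2, 2.33 Å.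

Now the reaction energies, taken in the same pairs. The calculation places a reaction energy for the trifluoromethyl member of -50.9 kcal/mol in electronic energy between the separate, relaxed molecules of the two sides at ωB97M-V/def2-TZVP//B3LYP-D3(BJ)/def2-SVP in the gas phase, and beside it a reaction energy for the methoxy member of -43.7 kcal/mol in electronic energy between the separate, relaxed molecules of the two sides at ωB97M-V/def2-TZVP//B3LYP-D3(BJ)/def2-SVP in the gas phase. Then come a reaction energy for the ethyl member of -47.5 kcal/mol in electronic energy between the separate, relaxed molecules of the two sides at ωB97M-V/def2-TZVP//B3LYP-D3(BJ)/def2-SVP in the gas phase and a reaction energy for the methylthio member of -48.6 kcal/mol in electronic energy between the separate, relaxed molecules of the two sides at ωB97M-V/def2-TZVP//B3LYP-D3(BJ)/def2-SVP in the gas phase. The board adds a reaction energy for the methyl member of -46.9 kcal/mol in electronic energy between the separate, relaxed molecules of the two sides at ωB97M-V/def2-TZVP//B3LYP-D3(BJ)/def2-SVP in the gas phase and a reaction energy for the fluoro member of -48.5 kcal/mol in electronic energy between the separate, relaxed molecules of the two sides at ωB97M-V/def2-TZVP//B3LYP-D3(BJ)/def2-SVP in the gas phase. Closing the list stand a reaction energy for the chloro member of -50.1 kcal/mol in electronic energy between the separate, relaxed molecules of the two sides at ωB97M-V/def2-TZVP//B3LYP-D3(BJ)/def2-SVP in the gas phase and a reaction energy for the bromo member of -51.2 kcal/mol in electronic energy between the separate, relaxed molecules of the two sides at ωB97M-V/def2-TZVP//B3LYP-D3(BJ)/def2-SVP in the gas phase.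

Does the reaction energy go along with the barrier here?

Among the eight members, in fifteen of the sixteen pairs that differ in both, the lower barrier in electronic energy above the separated molecules at ωB97M-V/def2-TZVP//B3LYP-D3(BJ)/def2-SVP in the gas phase goes with the higher reaction energy between the separate, relaxed molecules of the two sides, in the other one with the lower; in four further pairs the barrier differs though the reaction energy does not.

Next comes the charge on C6, the carbon that bears the group. In rising order of the charge on C6 at the reactant end of the path: the methylthio member, -0.24 e; the bromo member, -0.20 e, and the trifluoromethyl member, -0.20 e, about the same; the chloro member, -0.14 e; the ethyl member, -0.10 e, and the methyl member, -0.09 e, about the same; the methoxy member, 0.08 e; the fluoro member, 0.17 e. Across the series the barrier in electronic energy above the separated molecules at ωB97M-V/def2-TZVP//B3LYP-D3(BJ)/def2-SVP in the gas phase shows no usable straight-line relation with the charge on C6 at the reactant end of the path. At the saddle point the same atom gives us a second list. In rising order of the charge on C6 at the transition state: the methylthio member, -0.21 e; the bromo member, -0.17 e, and the trifluoromethyl member, -0.17 e, about the same; the chloro member, -0.12 e; the ethyl member, -0.07 e, and the methyl member, -0.06 e, about the same; the methoxy member, 0.12 e; the fluoro member, 0.20 e.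

Does the charge on C6 at the transition state go along with the barrier?

Among the eight members, in eleven of the nineteen pairs that differ in both, the lower barrier in electronic energy above the separated molecules at ωB97M-V/def2-TZVP//B3LYP-D3(BJ)/def2-SVP in the gas phase goes with the more positive charge on C6 at the transition state, in the other eight with the more negative: the two do not go one way together; in one further pair the barrier differs though that charge does not.

We move across the board to C2, the atom that C6 bonds to in the new ring. C2 carries no group of its own that varies: as drawn, it has the same neighbours in the partner in all eight members. In the calculation we find -0.19 e on C2 at the transition state of the trifluoromethyl member, -0.26 e on C2 at the transition state of the methoxy member and -0.21 e on C2 at the transition state of the ethyl member. Beside these we write -0.25 e on C2 at the transition state of the methylthio member, -0.21 e on C2 at the transition state of the methyl member and -0.22 e on C2 at the transition state of the fluoro member. The list closes with -0.20 e on C2 at the transition state of the chloro member and -0.20 e on C2 at the transition state of the bromo member.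

Does the charge on C2 at the transition state go along with the barrier?

Among the eight members, in nine of the ten pairs that differ in both, the lower barrier in electronic energy above the separated molecules at ωB97M-V/def2-TZVP//B3LYP-D3(BJ)/def2-SVP in the gas phase goes with the more negative charge on C2 at the transition state, in the other one with the less negative; in ten further pairs the barrier differs though that charge does not.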